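In `c1ccc([N+:2](=[CH2:3])[O-:9])cc1` a phenyl ring is bonded directly to N2, while in `COC(=O)C[N+:2](=[CH2:3])[O-:9]` N2 carries a (methoxycarbonyl)methyl group, with a methylene carbon between N2 and the ester group. Everything else is shared, including the partner `O=C[CH:5]=[CH2:6]`. The phenyl member runs as `c1ccc([N+:2](=[CH2:3])[O-:9])cc1.O=C[CH:5]=[CH2:6]>>O=C[C@@H:5]1[O:9][N:2](c2ccccc2)[CH2:3][CH2:6]1`: C3-C6 forms, O9-C5 forms, and the ring of `O=C[C@H:5]1[CH2:6][CH2:3][N:2](c2ccccc2)[O:9]1` closes. The varied group therefore stands on N2, which forms no new bond itself and is the neighbour of C3 and O9, the two dipole atoms that do.

The forecaster reasoned that the phenyl ring would conjugate with the nitrone pi system and stabilize the separated nitrone. It expected N2 to begin to pyramidalize at the transition state, and it reasoned that the phenyl member would then lose part of that conjugation and have a higher barrier. The forecaster judged that the ester-bearing group could not conjugate with the nitrone, and it expected a smaller effect from that group. The forecaster concluded that the (methoxycarbonyl)methyl member would have the lower barrier, and it put a figure on the gap between the members.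

The setting, unless another is named: electronic energy, ωB97M-V/def2-TZVP//B3LYP-D3(BJ)/def2-SVP, the gas phase, with a barrier measured from the separated molecules. The members are compared by their exo transition states, and the endo ones are left out. The blind forecast that the (methoxycarbonyl)methyl member would have the lower barrier does not hold: the barrier in electronic energy above the separated molecules at ωB97M-V/def2-TZVP//B3LYP-D3(BJ)/def2-SVP in the gas phase for the phenyl member, 4.8 kcal/mol, is lower than that for the (methoxycarbonyl)methyl member, 7.2 kcal/mol. On the size of the difference, the blind forecast of 2.0 kcal/mol for the gap by which the (methoxycarbonyl)methyl member would lie below the other, both barriers taken in electronic energy above the separated molecules at ωB97M-V/def2-TZVP//B3LYP-D3(BJ)/def2-SVP in the gas phase, came out 4.4 kcal/mol too large. Across the change on N2, from phenyl to (methoxycarbonyl)methyl, the barrier in electronic energy above the separated molecules at ωB97M-V/def2-TZVP//B3LYP-D3(BJ)/def2-SVP in the gas phase of the (methoxycarbonyl)methyl member lies 2.4 kcal/mol above that of the phenyl member.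

The transition states come next. By bond order is meant the Wiberg bond order in the IAO basis, by charge the IAO charge, at B3LYP-D3(BJ)/def2-SVP. N2 is bonded to C3, and the bond to look at now is C3-C6. For this forming bond, C3-C6 at the transition state of the (methoxycarbonyl)methyl member, 2.05 Å, is shorter than that bond at the transition state of the phenyl member, 2.09 Å. O9 is the other neighbour of N2, and for the bond it forms to C5, O9-C5 at the transition state of the (methoxycarbonyl)methyl member, 2.34 Å, is shorter than that bond at the transition state of the phenyl member, 2.38 Å. Within each member the two new bonds can then be set against each other: at the transition state of the phenyl member, O9-C5 is less advanced than C3-C6, and at the transition state of the (methoxycarbonyl)methyl member, C3-C6 is further along than O9-C5. Along the path as a whole, the transition state is early in both members. On the reacting atoms, the two members are about the same in the charge on C3, the charge on O9, the charge on C6 and the charge on C5, all at the transition state.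

The step ends in `O=C[C@H]1CCN(c2ccccc2)O1` and `COC(=O)CN1CC[C@H](C=O)O1`, and for these two products the reaction energy in electronic energy between the separate, relaxed molecules of the two sides at ωB97M-V/def2-TZVP//B3LYP-D3(BJ)/def2-SVP in the gas phase for the phenyl member, -37.3 kcal/mol, is lower than that for the (methoxycarbonyl)methyl member, -34.9 kcal/mol. Finally, the energies of the geometry level itself give a second view of the pair: the barrier in electronic energy above the separated molecules at B3LYP-D3(BJ)/def2-SVP in the gas phase for the (methoxycarbonyl)methyl member, 0.2 kcal/mol, is higher than that for the phenyl member, -2.2 kcal/mol.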